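How high is the barrier for this step, `CCS/[CH:5]=[CH:3]/[CH:9]=[CH2:8].O=[N+]([O-])[C:4]#[C:7]C(F)(F)F>>CCS[C@@H:5]1[CH:3]=[CH:9][CH2:8][C:7](C(F)(F)F)=[C:4]1[N+](=O)[O-]`, and what does its transition state look like?

On seeing the structures, the forecaster thought that the two molecules would be electronically well matched. Before following that thought, let us name what we are looking at. As drawn, from left to right, this step is a Diels-Alder reaction with an alkyne as the dienophile. Partner A is `[CH2:8]=[CH:9]/[CH:3]=[CH:5]/SCC`, which bears C3, C5, C8 and C9, and partner B is `O=[N+]([O-])[C:4]#[C:7]C(F)(F)F`, which bears C4 and C7.

Now read the drawing atom by atom. Partner A is a chain of four carbons running C5, C3, C9, C8, with double bonds between C5 and C3 and between C9 and C8. C5 carries the ethylthio group through its sulfur, and C8 is the bare methylene end. Partner B has a triple bond between C4 and C7; C4 carries the nitro group and C7 the trifluoromethyl group. In the product, C8-C7 and C5-C4 are new bonds, and they close a six-membered ring. C9-C3 rises to a double bond, C8-C9 and C3-C5 drop to single bonds, and C7-C4 is a double bond in the ring.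

Return to the forecaster with that drawing in mind. The forecaster reasoned that the sulfur lone pair would raise the highest occupied orbital of partner A. That orbital should be concentrated at C8. The forecaster expected the nitro and trifluoromethyl groups to pull the lowest empty orbital of partner B down. The largest lobe of that orbital should sit on C7, one carbon away from the nitro group. The forecaster concluded that the large lobes on C8 and C7 would pair. It expected C8-C7 to be comparatively short at the transition state and C5-C4 to be considerably longer. The forecaster argued that a small orbital gap and strong charge transfer would give a low barrier for an alkyne dienophile. It also judged that the transition state would be early, with the new bonds distant from their final lengths.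

Now let us turn to the calculation. Unless something else is named, an energy here is an electronic energy at ωB97M-V/def2-TZVP on geometries from B3LYP-D3(BJ)/def2-SVP in the gas phase and a barrier is counted from the separated molecules. Start with the orbitals of the separated molecules. The calculation places the HOMO of partner A at -5.5 eV at B3LYP-D3(BJ)/def2-SVP and the LUMO of partner A at -0.9 eV at B3LYP-D3(BJ)/def2-SVP. Opposite them stand the HOMO of partner B at -8.9 eV at B3LYP-D3(BJ)/def2-SVP and the LUMO of partner B at -3.7 eV at B3LYP-D3(BJ)/def2-SVP. The gap from the HOMO of partner B to the LUMO of partner A at B3LYP-D3(BJ)/def2-SVP, 8.0 eV, is larger than the gap from the HOMO of partner A to the LUMO of partner B at B3LYP-D3(BJ)/def2-SVP, 1.8 eV.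

Next, go to the saddle point and look at the two new bonds one at a time. The optimised structure has a C8-C7 distance of 2.21 Å at the transition state. The forecast of 2.10 Å for C8-C7 proved 0.11 Å too short, which counts as a hit. Across the ring, the other new bond stands at a C5-C4 distance of 2.88 Å. The forecast of 2.65 Å for C5-C4 proved 0.23 Å too short. For comparison, the path ends with a C8-C7 distance of 1.51 Å at the product end of the path and a C5-C4 distance of 1.50 Å.

Distances are one measure, and bond orders are another. The bond orders are of Wiberg's kind, in the IAO basis and the charges are IAO charges, at B3LYP-D3(BJ)/def2-SVP. The new bonds carry a C8-C7 bond order of 0.30 at the transition state and a C5-C4 bond order of 0.07. C8-C7 stands at 28% of its change in bond order, and C5-C4 stands at 7% of its change in bond order. The two forming bonds have made 17% of their change in bond order on average. The blind forecast that the transition state would be early holds: the transition state is early. At the transition state, C5-C4 is less advanced than C8-C7, and the step has a synchronicity of 0.38 at the transition state.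

Look inside the partners as well. Within partner A the calculation has a C9-C3 bond order of 1.28 at the transition state, a C8-C9 bond order of 1.54 and a C3-C5 bond order of 1.56. Within partner B stands a C7-C4 bond order of 2.42.

Now consider the price of bending both molecules into this geometry. The electronic distortion energy of partner A at B3LYP-D3(BJ)/def2-SVP in the gas phase, 8.5 kcal/mol, is smaller than that of partner B, 9.7 kcal/mol. Against that cost, the calculation reports an electronic interaction energy of -22.0 kcal/mol between the two distorted partners at the transition state at B3LYP-D3(BJ)/def2-SVP in the gas phase.

For the step as a whole, there is a -84.5 kcal/mol reaction energy in electronic energy between the separate, relaxed molecules of the two sides at ωB97M-V/def2-TZVP//B3LYP-D3(BJ)/def2-SVP in the gas phase.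

For the height you asked about, the step carries a 4.8 kcal/mol barrier in electronic energy above the separated molecules at ωB97M-V/def2-TZVP//B3LYP-D3(BJ)/def2-SVP in the gas phase. The blind forecast of 13.0 kcal/mol for the barrier in electronic energy above the separated molecules at ωB97M-V/def2-TZVP//B3LYP-D3(BJ)/def2-SVP in the gas phase proved 8.2 kcal/mol too high.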